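In `C=C(/C=C\O)C(C)(C)C` a tert-butyl group and a hydroxyl-bearing vinyl chain sit on one alkene carbon, which also carries a methylene end through a double bond. The step as drawn is `C=[C:5](/[CH:9]=[CH:8]\O)[C:2](C)(C)[CH3:1]>>C[C:2](C)=[CH2:1].C=[C:5]=[CH:9][CH2:8]O`. A carbon-hydrogen bond forms, a carbon-carbon bond breaks, a carbon-hydrogen bond breaks, two carbon-carbon single bonds become double bonds and a carbon-carbon double bond becomes a single bond: this step and the other members of its class, steps that start from one molecule, taken from two public data sets and computed anew, share this pattern of bonds. The sorting looks at the changing bonds and at which of them share an atom, at nothing beyond in the molecule; the members hold up to 10 non-hydrogen atoms. The reactant is one open-chain diene with C5 at its branch point. C2 is the quaternary carbon of the tert-butyl group, bonded to C5, to C1 and to two further methyl groups. C1 is a methyl carbon of that group and carries H1. C9 joins C5 to C8, and C8 bears the hydroxyl group and one hydrogen. In the step, C8-H1 forms and C1-H1 breaks. C2-C5 breaks, and the one molecule becomes two. C2-C1 rises to a double bond, C5-C9 rises to a double bond, and C8-C9 drops to a single bond. At the saddle point the reacting atoms H1, C1, C2, C5, C9 and C8 form a ring of six atoms. New in the products are isobutene, with C2 bearing two methyl groups and a double bond to the methylene carbon C1, and an allene, in which C5 bears two double bonds and C8 bears the hydroxyl group and two hydrogens. In this class one molecule passes through the saddle point; level, geometries and harmonic frequencies: B3LYP-D3(BJ)/def2-SVP, gas phase; both barriers count from the minimum at the reactant end of the path. Zero-point energy is what a molecule's vibrations keep at absolute zero; a barrier takes in its change from starting point to saddle point. A correction of -5.7 kcal/mol leads from this step's barrier of 72.2 kcal/mol in electronic energy to 66.5 kcal/mol with zero-point energy. Counted over 41 of the class's steps, the correction has a median of -4.3 kcal/mol; the middle four fifths reach from -5.2 kcal/mol to -3.6 kcal/mol; the step told here lies under that range. An estimate for a further step of the class: its electronic barrier with 4.3 kcal/mol taken off, give or take 0.9 kcal/mol; at least four counted steps in five bear that out. Checked on this step itself: 67.9 kcal/mol from the rule, 66.5 kcal/mol from the calculation, a distance of 1.4 kcal/mol, outside the margin.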